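`COC(=O)C[N+:4](=[CH2:9])[O-:8].COC[C:2]#[CH:1]`

Question: what does the cycloaddition of the alkyne `[CH:1]#[C:2]COC` to a nitrone show when the group on N4 is changed from (methoxycarbonyl)methyl, in `[CH2:9]=[N+:4]([O-:8])CC(=O)OC`, to cyclopropyl, in `C=[N+]([O-])C1CC1`?

In both nitrones N4 is bonded to O8, to the methylene end C9 and to the varied group. The alkyne has its methoxymethyl group on C2, and C1 is the terminal carbon. C9-C2 and O8-C1 form, C9-N4 drops to a single bond, and C2-C1 drops to a double bond. N4 gains and loses no bond, yet it stands next to both atoms of the nitrone that take a new bond. The varied group therefore sits on a reacting atom, one bond away from C9 and O8. In the (methoxycarbonyl)methyl group the ester stands one carbon away from N4, while the cyclopropyl ring is bonded to N4 directly.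

The forecaster reasoned that the methoxymethyl group would give the triple bond mildly acceptor-like character. It reasoned that the meeting of the nitrone's filled orbital with the alkyne's empty orbital should govern the cycloaddition. An electron-rich nitrone should then come to the lower barrier. The forecaster expected the cyclopropyl group to act as a modest donor and to raise the nitrone's filled orbital toward the alkyne's empty orbital. The ester should pull density inductively and lower that filled orbital. The forecaster expected the cyclopropyl member to have the lower barrier, and it guessed a size for the gap.

Energies are given in electronic energy at ωB97M-V/def2-TZVP//B3LYP-D3(BJ)/def2-SVP in the gas phase, unless something else is named, and a barrier is counted from the separated molecules. On the direction of the effect, the blind forecast that the cyclopropyl member would have the lower barrier does not hold: the barrier in electronic energy above the separated molecules at ωB97M-V/def2-TZVP//B3LYP-D3(BJ)/def2-SVP in the gas phase for the (methoxycarbonyl)methyl member, 9.9 kcal/mol, is lower than that for the cyclopropyl member, 13.6 kcal/mol. The blind forecast of 1.5 kcal/mol for the gap by which the cyclopropyl member would lie below the other, both barriers taken in electronic energy above the separated molecules at ωB97M-V/def2-TZVP//B3LYP-D3(BJ)/def2-SVP in the gas phase, came out 5.2 kcal/mol too large. From one member to the other, the barrier in electronic energy above the separated molecules at ωB97M-V/def2-TZVP//B3LYP-D3(BJ)/def2-SVP in the gas phase of the (methoxycarbonyl)methyl member lies 3.7 kcal/mol below that of the cyclopropyl member.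

The transition states come next, and by bond order is meant the Wiberg bond order in the IAO basis, at B3LYP-D3(BJ)/def2-SVP. The bonds to ask about are C9-C2 and O8-C1, both of which start on atoms bonded to N4. At the transition state of the (methoxycarbonyl)methyl member, C9-C2 and O8-C1 are about equally far along. Across the pair, the two members are about the same in the mean share of their change in bond order that the two forming bonds have made, the share of its change in bond order that C9-C2 has made and the share of its change in bond order that O8-C1 has made, all at the transition state. On the position along the path, the transition state is early in both members. For the evenness of the two forming bonds, the calculation has a synchronicity of 0.96 at the transition state of the (methoxycarbonyl)methyl member and a synchronicity of 0.91 at the transition state of the cyclopropyl member.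

The step ends in the five-membered rings `COCC1=CON(CC(=O)OC)C1` and `COCC1=CON(C2CC2)C1`, and the reaction energy in electronic energy between the separate, relaxed molecules of the two sides at ωB97M-V/def2-TZVP//B3LYP-D3(BJ)/def2-SVP in the gas phase for the (methoxycarbonyl)methyl member, -54.9 kcal/mol, is lower than that for the cyclopropyl member, -51.9 kcal/mol. In the calculation, finally, the barrier in electronic energy above the separated molecules at B3LYP-D3(BJ)/def2-SVP in the gas phase for the cyclopropyl member, 8.7 kcal/mol, is higher than that for the (methoxycarbonyl)methyl member, 3.1 kcal/mol.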